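`Cl[C:7]#[N+:8][O-:6].c1coc([CH:9]=[S:3])n1>>Cl[C:7]1=[N:8][O:6][C@@H:9](c2ncco2)[S:3]1`

`[CH:7]#[N+:8][O-:6].c1coc([CH:9]=[S:3])n1>>c1coc([C@@H:9]2[O:6][N:8]=[CH:7][S:3]2)n1`

Taken from left to right as drawn, each of the two reactions is a 1,3-dipolar cycloaddition of a nitrile oxide to a thiocarbonyl group.

The chloro member and the hydrogen member share one thiocarbonyl partner: sulfur S3 doubly bonded to carbon C9, with C9 carrying a five-membered ring of three carbons, one nitrogen and one oxygen. The second molecule on each left-hand side is a nitrile oxide, drawn as the chain C7, N8, O6, with a triple bond from C7 to N8, a positive charge on N8 and a negative charge on O6. Each right-hand side holds one molecule, with a new five-membered ring made of C7, N8, O6, C9 and S3. Two bonds form in both reactions, C7-S3 and O6-C9; the left-hand side has neither of them. No bond is gone altogether. S3-C9 drops to a single bond, C7-N8 is drawn as a double bond on the right-hand side, and the two formal charges are gone. The one group that is changed sits directly on C7, one of the atoms whose bonds change, on both sides of each reaction: a chlorine in the chloro member, a hydrogen in the hydrogen member. Its neighbour on C7 is N8 alone on the left-hand side, and N8 and S3 on the right-hand side.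

Right-hand side less left-hand side, taken between the separate, relaxed molecules of the two sides: that is either member's reaction energy; the four reaction energies are electronic energies, computed for the gas phase; lower means more negative or less positive, and a lower member is named only where the two differ by more than 1.0 kcal/mol; the four numbers rest on the structures optimised at B3LYP-D3(BJ)/def2-SVP.

The chloro member's reaction energy at B3LYP-D3(BJ)/def2-SVP amounts to -43.1 kcal/mol, the hydrogen member's to -35.4 kcal/mol; the two differ by 7.7 kcal/mol, with the chloro member the lower.

At ωB97M-V/def2-TZVP, -53.3 kcal/mol is computed as the reaction energy of the chloro member, -44.5 kcal/mol as that of the hydrogen member, so that the chloro member lies 8.8 kcal/mol lower.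

The difference, the hydrogen member's reaction energy less the chloro member's, is itself a reaction energy: that of a formal exchange, the hydrogen member's reaction run forwards and the chloro member's run backwards.

The step from B3LYP-D3(BJ)/def2-SVP to ωB97M-V/def2-TZVP changes the reaction energy of the chloro member by -10.2 kcal/mol and that of the hydrogen member by -9.1 kcal/mol; the difference reads +7.7 kcal/mol at B3LYP-D3(BJ)/def2-SVP and +8.8 kcal/mol at ωB97M-V/def2-TZVP and so changes by 1.1 kcal/mol.

In this class, where 83 pairs of 59 reactions are counted, by size, reaction energies shift by 7.5 kcal/mol in the median and differences change by 0.8 kcal/mol; eight in ten differences change by no more than 1.4 kcal/mol; 55 pairs can be ranked at B3LYP-D3(BJ)/def2-SVP, and at ωB97M-V/def2-TZVP the ranking is unchanged in 50, reversed in none and lost, as too close, in 5; the pairs counted for the class include this pair.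

In the case of one more pair from this class, estimate the difference at ωB97M-V/def2-TZVP by the one at B3LYP-D3(BJ)/def2-SVP; eight times out of ten the two lie within 1.4 kcal/mol; in 50 of the 55 ranked pairs the lower member stays the same; single reaction energies are shifted at least twice as much, 7.5 kcal/mol against 0.8 kcal/mol in the median; the 1.4 kcal/mol reflects how the differences scatter, not how accurate either level is.

The rule, applied to this pair, misses by 1.1 kcal/mol, within the 1.4 kcal/mol allowed; the chloro member stays the lower member, at B3LYP-D3(BJ)/def2-SVP and at ωB97M-V/def2-TZVP.

How often such an estimate holds was counted on some computed cases of the class; for further cases it may hold less often.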